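We put the step on the board, `Cl[C:5]([CH:6]=[CH2:9])=[CH2:8].CC/[CH:3]=[N:4]/C>>CC[C@@H:3]1[CH2:8][C:5](Cl)=[CH:6][CH2:9][N:4]1C`, and start with what sits on the reacting atoms. C5 carries the chlorine and stands between C8 and C6, and C8 and C9 are the two methylene ends of the diene. C3 carries an ethyl group and one hydrogen, and N4 carries a methyl group. Two bonds form, C8-C3 and C9-N4. C3-N4, C8-C5 and C6-C9 each drop to a single bond, and C5-C6 rises to a double bond. The product ring has six members.

As drawn, from left to right, this step is a hetero-Diels-Alder reaction of a diene with a heterodienophile.

The forecaster reasoned that a plain imine with no activation would be a poor two-atom partner. It thought the chlorine on the internal carbon would mainly steer which terminus would meet which imine atom. The forecaster concluded that neither feature would do much to bring the barrier down. The forecaster reasoned that giving up three pi bonds for two new single bonds and one pi bond should release energy. It thought the new carbon-nitrogen bond would be weaker than a carbon-carbon one. It thought the imine pi bond would be comparatively strong. The forecaster concluded that these two costs would trim the energy released.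

Before we write an energy, we fix the convention: energies are given in electronic energy at ωB97M-V/def2-TZVP//B3LYP-D3(BJ)/def2-SVP in the gas phase and a barrier is counted from the separated molecules, unless something else is named. The path computed for this step runs through the endo saddle point, though the exo one is lower in energy. The calculation places the saddle point at a barrier of 25.5 kcal/mol above the separated molecules, in electronic energy at ωB97M-V/def2-TZVP//B3LYP-D3(BJ)/def2-SVP in the gas phase. On the height of this climb, the blind forecast of 29.0 kcal/mol for the barrier in electronic energy above the separated molecules at ωB97M-V/def2-TZVP//B3LYP-D3(BJ)/def2-SVP in the gas phase proved 3.5 kcal/mol too high.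

Now we walk through the kinds of energy. Next on the board goes a barrier of 27.5 kcal/mol above the separated molecules, in electronic energy with zero-point energy at ωB97M-V/def2-TZVP//B3LYP-D3(BJ)/def2-SVP in the gas phase. Enthalpy brings a barrier of 26.6 kcal/mol above the separated molecules, in enthalpy at ωB97M-V/def2-TZVP//B3LYP-D3(BJ)/def2-SVP in the gas phase. The free energy of activation is the difference in Gibbs free energy between the saddle point and the starting point, the quantity that enters the rate of the step. Here we write a barrier of 41.1 kcal/mol above the separated molecules, in free energy (harmonic, 1 atm) at ωB97M-V/def2-TZVP//B3LYP-D3(BJ)/def2-SVP in the gas phase. Turning to the low modes, we have a barrier of 41.3 kcal/mol above the separated molecules, in free energy (low modes after Grimme, 1 atm) at ωB97M-V/def2-TZVP//B3LYP-D3(BJ)/def2-SVP in the gas phase. A change of standard state brings a barrier of 39.2 kcal/mol above the separated molecules, in free energy (harmonic, 1 M) at ωB97M-V/def2-TZVP//B3LYP-D3(BJ)/def2-SVP in the gas phase. With the low modes treated as well, we arrive at a barrier of 39.5 kcal/mol above the separated molecules, in free energy (low modes after Grimme, 1 M) at ωB97M-V/def2-TZVP//B3LYP-D3(BJ)/def2-SVP in the gas phase.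

Now the other choice of zero. The two partners can first settle into a complex, and the count can begin at that minimum. From the complex we get a barrier of 27.3 kcal/mol above the complex of the two partners, in electronic energy at ωB97M-V/def2-TZVP//B3LYP-D3(BJ)/def2-SVP in the gas phase. The complex also anchors a barrier of 31.1 kcal/mol above the complex of the two partners, in free energy (low modes after Grimme, 1 M) at ωB97M-V/def2-TZVP//B3LYP-D3(BJ)/def2-SVP in the gas phase.

Last comes where the step leads. The step comes with a reaction energy that comes to -31.9 kcal/mol between the minima at the two ends of the path, in electronic energy at ωB97M-V/def2-TZVP//B3LYP-D3(BJ)/def2-SVP in the gas phase. We also have a reaction energy that comes to -30.6 kcal/mol between the minima at the two ends of the path, in electronic energy at B3LYP-D3(BJ)/def2-SVP in the gas phase. The board finally takes a reaction energy that comes to -33.7 kcal/mol between the separate, relaxed molecules of the two sides, in electronic energy at ωB97M-V/def2-TZVP//B3LYP-D3(BJ)/def2-SVP in the gas phase. The blind forecast of -26.0 kcal/mol for the reaction energy in electronic energy between the separate, relaxed molecules of the two sides at ωB97M-V/def2-TZVP//B3LYP-D3(BJ)/def2-SVP in the gas phase proved 7.7 kcal/mol too high.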